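`CC(C)(C)O[C@H:7]1[CH:9]=[CH:5][CH2:1]1>>CC(C)(C)O/[CH:7]=[CH:9]/[CH:5]=[CH2:1]`

`Clc1ccccc1[C@H:7]1[CH:9]=[CH:5][CH2:1]1>>Clc1ccccc1/[CH:7]=[CH:9]/[CH:5]=[CH2:1]`

Each of the two reactions drawn here, read from left to right, is an electrocyclic ring opening of a cyclobutene.

The tert-butoxy member and the 2-chlorophenyl member start from the same core: a four-membered carbon ring with one double bond in it and one group on a ring carbon. Going round the ring by its labels, C7 carries the group and one hydrogen, C9 and C5 are the two carbons of the double bond, and C1 is the ring methylene. C7 is bonded to C9 and to C1, and C5 is bonded to C1. The same change is drawn in each reaction: C7-C1 breaks, and no bond forms between atoms that were apart. C7-C9 rises to a double bond, C5-C1 rises to a double bond, and C9-C5 drops to a single bond. The one thing changed is the group on C7. In the tert-butoxy member, an oxygen bonded directly to C7 carries a tert-butyl group. In the 2-chlorophenyl member, a benzene ring is joined to C7 through one of its carbons, with chlorine on the neighbouring ring carbon. In each member the group sits directly on C7, one end of the bond that breaks. Each product is an open-chain diene, its four carbons running C7, C9, C5, C1, with a methylene end at C1 and the group on C7.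

The zero of both barriers is the reactant at its lowest located minimum; the energies at both levels rest on the geometries optimised at B3LYP-D3(BJ)/def2-SVP; the barriers are given in electronic energy, in the gas phase; gaps of 1.0 kcal/mol or less are left uncalled.

The tert-butoxy member's barrier stands at 23.4 kcal/mol and the 2-chlorophenyl member's at 28.0 kcal/mol at B3LYP-D3(BJ)/def2-SVP, a gap of 4.6 kcal/mol with the tert-butoxy member as the lower.

At ωB97M-V/def2-TZVP one finds a barrier of 26.5 kcal/mol for the tert-butoxy member and of 32.1 kcal/mol for the 2-chlorophenyl member; the gap is 5.6 kcal/mol, and the lower barrier is the tert-butoxy member's.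

The barriers move by +3.1 kcal/mol for the tert-butoxy member and by +4.1 kcal/mol for the 2-chlorophenyl member between B3LYP-D3(BJ)/def2-SVP and ωB97M-V/def2-TZVP: the gap (the 2-chlorophenyl member's barrier less the tert-butoxy member's) goes from +4.6 kcal/mol to +5.6 kcal/mol and so moves by 1.0 kcal/mol.

Across 177 counted pairs of 120 reactions in this class, a barrier's move has a median size of 2.3 kcal/mol, a gap's move one of 0.3 kcal/mol, and eight of ten gaps move by no more than 1.1 kcal/mol; of the 110 pairs whose gap is called at B3LYP-D3(BJ)/def2-SVP, the order at ωB97M-V/def2-TZVP is the same in 99, the reverse in none and too close to call in 11; this pair is among those counted.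

If a further pair of this class is in question, the estimate of the gap at ωB97M-V/def2-TZVP is the gap at B3LYP-D3(BJ)/def2-SVP, to within 1.1 kcal/mol in eight cases of ten; a barrier by itself moves by 2.3 kcal/mol in the median, at least twice as far as a gap (0.3 kcal/mol); these numbers leave aside how near either level comes to the truth.

With 1.0 kcal/mol, the move of this pair's gap lies within the allowance of 1.1 kcal/mol; and the order stands: the lower barrier is the tert-butoxy member's at B3LYP-D3(BJ)/def2-SVP and at ωB97M-V/def2-TZVP.

How often such an estimate holds was counted on some computed cases of the class; for further cases it may hold less often.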